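I start with `COC/[CH:2]=[N+:3]1/CCC(=O)[N-:7]1`. C2 carries a methoxymethyl group and one hydrogen, and it is double-bonded to N3. N3 bears the positive charge and sits in a ring of five atoms. N7 bears the negative charge. It stands in the same ring, bonded to N3 and to the carbonyl carbon. Then the partner, `C[N:1]=[CH2:6]`. N1 carries a methyl group. C6 is a methylene end, double-bonded to N1.

I write out the whole step: `COC/[CH:2]=[N+:3]1/CCC(=O)[N-:7]1.C[N:1]=[CH2:6]>>COC[C@H:2]1[N:3]2CCC(=O)[N:7]2[N:1](C)[CH2:6]1`. C2-C6 forms. N7-N1 forms. C2-N3 drops to a single bond. C6-N1 drops to a single bond. A new ring closes through C2, N3, N7, N1 and C6.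

The step drawn here, read from left to right, is a 1,3-dipolar cycloaddition of an azomethine imine to an imine. This way round is one of two ways in which these two partners could add; calculation alone does not settle which way such partners take in an experiment.

At the saddle point the reacting atoms form a ring of five atoms, and the transition state is exo. The saddle point and the minima on both sides were optimised at B3LYP-D3(BJ)/def2-SVP. Every other level here is a single point on those geometries. Three things are open. How high is the barrier at each level? What is the reaction energy at each level? How far does each level stand from the geometry's own?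

Unless the sentence names something else, read every energy as electronic energy at B3LYP-D3(BJ)/def2-SVP in the gas phase and every barrier as measured from the separated molecules. I begin with the geometry's own level. The calculation gives a barrier that comes to 11.2 kcal/mol above the separated molecules, in electronic energy at B3LYP-D3(BJ)/def2-SVP in the gas phase. For the step as a whole I find a reaction energy that comes to -16.0 kcal/mol between the separate, relaxed molecules of the two sides, in electronic energy at B3LYP-D3(BJ)/def2-SVP in the gas phase.

Next I take B3LYP/def2-SVP. On those geometries it gives a barrier that comes to 20.8 kcal/mol above the separated molecules, in electronic energy at B3LYP/def2-SVP//B3LYP-D3(BJ)/def2-SVP in the gas phase. The two sides of the step stand apart by a reaction energy that comes to -8.0 kcal/mol between the separate, relaxed molecules of the two sides, in electronic energy at B3LYP/def2-SVP//B3LYP-D3(BJ)/def2-SVP in the gas phase. How far is that from my starting level? With B3LYP-D3(BJ)/def2-SVP as the reference, B3LYP/def2-SVP//B3LYP-D3(BJ)/def2-SVP gives a barrier, counted from the separated molecules, that is 9.6 kcal/mol higher, in electronic energy in the gas phase.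

I keep the name B3LYP and change the basis set: B3LYP/6-31G(d). On the same geometries I find a barrier that comes to 20.4 kcal/mol above the separated molecules, in electronic energy at B3LYP/6-31G(d)//B3LYP-D3(BJ)/def2-SVP in the gas phase. The step comes with a reaction energy that comes to -5.7 kcal/mol between the separate, relaxed molecules of the two sides, in electronic energy at B3LYP/6-31G(d)//B3LYP-D3(BJ)/def2-SVP in the gas phase. And the shift? With B3LYP-D3(BJ)/def2-SVP as the reference, B3LYP/6-31G(d)//B3LYP-D3(BJ)/def2-SVP gives a barrier, counted from the separated molecules, that is 9.2 kcal/mol higher, in electronic energy in the gas phase.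

Now B3LYP-D3(BJ)/def2-TZVP, the geometry's own level with another basis set. I get a barrier that comes to 17.4 kcal/mol above the separated molecules, in electronic energy at B3LYP-D3(BJ)/def2-TZVP//B3LYP-D3(BJ)/def2-SVP in the gas phase. Computed for the whole step, there is a reaction energy that comes to -6.5 kcal/mol between the separate, relaxed molecules of the two sides, in electronic energy at B3LYP-D3(BJ)/def2-TZVP//B3LYP-D3(BJ)/def2-SVP in the gas phase. What is the shift here? With B3LYP-D3(BJ)/def2-SVP as the reference, B3LYP-D3(BJ)/def2-TZVP//B3LYP-D3(BJ)/def2-SVP gives a barrier, counted from the separated molecules, that is 6.2 kcal/mol higher, in electronic energy in the gas phase.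

I move on to another name, M06-2X/6-311+G(d,p). On those geometries I find a barrier that comes to 16.1 kcal/mol above the separated molecules, in electronic energy at M06-2X/6-311+G(d,p)//B3LYP-D3(BJ)/def2-SVP in the gas phase. The step carries a reaction energy that comes to -16.1 kcal/mol between the separate, relaxed molecules of the two sides, in electronic energy at M06-2X/6-311+G(d,p)//B3LYP-D3(BJ)/def2-SVP in the gas phase. How far off my starting level is this one? With B3LYP-D3(BJ)/def2-SVP as the reference, M06-2X/6-311+G(d,p)//B3LYP-D3(BJ)/def2-SVP gives a barrier, counted from the separated molecules, that is 4.9 kcal/mol higher, in electronic energy in the gas phase.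

One level remains, ωB97X-D/6-311+G(d,p). On the same geometries I get a barrier that comes to 16.0 kcal/mol above the separated molecules, in electronic energy at ωB97X-D/6-311+G(d,p)//B3LYP-D3(BJ)/def2-SVP in the gas phase. For the step I note a reaction energy that comes to -17.3 kcal/mol between the separate, relaxed molecules of the two sides, in electronic energy at ωB97X-D/6-311+G(d,p)//B3LYP-D3(BJ)/def2-SVP in the gas phase. And the last shift? With B3LYP-D3(BJ)/def2-SVP as the reference, ωB97X-D/6-311+G(d,p)//B3LYP-D3(BJ)/def2-SVP gives a barrier, counted from the separated molecules, that is 4.8 kcal/mol higher, in electronic energy in the gas phase.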